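Begin with what the drawing settles: `FC(F)(F)[C:3]([CH:7]=[C:10]=[O:4])=[O:1].Fc1ccc([C:5]#[CH:8])cc1>>Fc1ccc(-[c:5]2[o:1][c:3](C(F)(F)F)[cH:7][c:10](=[O:4])[cH:8]2)cc1`. In `[O:4]=[C:10]=[CH:7][C:3](=[O:1])C(F)(F)F` the oxygen O1 sits on C3, which also bears a trifluoromethyl group, and C10 is the ketene carbon, two atoms along from C3. The alkyne `[CH:8]#[C:5]c1ccc(F)cc1` carries the 4-fluorophenyl group on C5 and hydrogen on C8. Two bonds form, O1-C5 and C10-C8. The product `[O:4]=[c:10]1[cH:8][c:5](-c2ccc(F)cc2)[o:1][c:3](C(F)(F)F)[cH:7]1` has a six-membered ring. The second member takes `[CH:8]#[C:5]C(F)(F)F` with the same ketene and gives `[O:4]=[c:10]1[cH:7][c:3](C(F)(F)F)[o:1][c:5](C(F)(F)F)[cH:8]1`. The one change stands directly on C5, an atom that takes on a new bond: a trifluoromethyl group replaces the 4-fluorophenyl group there.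

What should that do? The forecaster reasoned that electrons would flow from the alkyne into the ketene and that positive character would build at C5. The forecaster expected the 4-fluorophenyl ring to delocalize that charge and the trifluoromethyl group to destabilize it. The forecaster concluded that the 4-fluorophenyl member would have the lower barrier, and it guessed a size for the gap.

Barriers are counted from the separated molecules; unless something else is named they are given in electronic energy, in the gas phase, at ωB97M-V/def2-TZVP//B3LYP-D3(BJ)/def2-SVP. First, the order of the two members: the blind forecast that the 4-fluorophenyl member would have the lower barrier holds: the barrier in electronic energy above the separated molecules at ωB97M-V/def2-TZVP//B3LYP-D3(BJ)/def2-SVP in the gas phase for the trifluoromethyl member, 22.8 kcal/mol, is higher than that for the 4-fluorophenyl member, 14.1 kcal/mol. The blind forecast of 6.0 kcal/mol for the gap by which the 4-fluorophenyl member would lie below the other, both barriers taken in electronic energy above the separated molecules at ωB97M-V/def2-TZVP//B3LYP-D3(BJ)/def2-SVP in the gas phase, came out 2.7 kcal/mol too small. As a difference between the members, the barrier in electronic energy above the separated molecules at ωB97M-V/def2-TZVP//B3LYP-D3(BJ)/def2-SVP in the gas phase of the trifluoromethyl member lies 8.7 kcal/mol above that of the 4-fluorophenyl member.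

What must be known next is how each transition state is built. By bond order is meant the Wiberg bond order in the IAO basis, at B3LYP-D3(BJ)/def2-SVP. Where on the path do they stand? The transition state is early in both members.

The group sits on C5. The bond to ask about next is O1-C5. How long is it at the saddle point? O1-C5 at the transition state of the trifluoromethyl member, 2.12 Å, is shorter than that bond at the transition state of the 4-fluorophenyl member, 2.89 Å. How much of its bond order has it acquired? The share of its change in bond order that O1-C5 has made at the transition state of the trifluoromethyl member, 19%, is larger than that at the transition state of the 4-fluorophenyl member, 0%.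

That leaves C10-C8, the bond at the unchanged end of the alkyne. What is its length? C10-C8 at the transition state of the trifluoromethyl member, 2.14 Å, is longer than that bond at the transition state of the 4-fluorophenyl member, 1.91 Å. And its share of the change in bond order? The share of its change in bond order that C10-C8 has made at the transition state of the trifluoromethyl member, 28%, is smaller than that at the transition state of the 4-fluorophenyl member, 39%. How do the two bonds compare inside the 4-fluorophenyl member? At the transition state of the 4-fluorophenyl member, O1-C5 is less advanced than C10-C8.

Where does each reaction end? The reaction energy in electronic energy between the separate, relaxed molecules of the two sides at ωB97M-V/def2-TZVP//B3LYP-D3(BJ)/def2-SVP in the gas phase for the 4-fluorophenyl member, -57.6 kcal/mol, and that for the trifluoromethyl member, -58.3 kcal/mol, are about the same.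

Does the O1-C5 distance at the transition state go along with the barrier here?

In this pair the lower barrier in electronic energy above the separated molecules at ωB97M-V/def2-TZVP//B3LYP-D3(BJ)/def2-SVP in the gas phase goes with the longer O1-C5 distance at the transition state.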